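Bonds to make and break, read off `C[Si:9](C)(C)[CH2:5][C:8](CC#N)=[O:3]>>C[Si:9](C)(C)[O:3][C:8](CC#N)=[CH2:5]`: Si9-O3 forms and Si9-C5 breaks. C5-C8 rises to a double bond. C8-O3 drops to a single bond. Those four are the whole list for this step: one bond made, one bond lost, two bonds changing order.

Now the molecules, left side of the arrow to right. The reactant is a ketone with a silicon-bearing methylene on one side of its carbonyl carbon and a cyano-bearing methylene on the other. The product is a silyl enol ether with a terminal methylene end. As drawn, from left to right, this step is a 1,3-shift of a silyl group from carbon to oxygen.

Notes on what sits where. Read along the chain, the reacting atoms run Si9, C5, C8, O3, and the new bond joins the two ends of that chain. Si9 carries three methyl groups on both sides of the arrow, and all three stay as drawn. Its fourth bond is the one that changes partner: to C5 in the reactant, to O3 in the product.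

C5 bears two hydrogens in both structures. In the reactant it has four single bonds, to Si9, to C8 and to those two hydrogens. In the product it is the terminal carbon of the double bond to C8, and its silicon is gone.

C8 has three neighbours in both structures: C5, O3 and an unlabelled methylene carbon. That methylene carries the cyano group, and this whole arm comes through the step as drawn, attached to C8 on both sides.

O3 starts as the carbonyl oxygen, with C8 as its one neighbour. It ends with two neighbours, C8 and Si9, joined to each by a single bond.

One molecule stands on each side of the arrow, and the two are isomers.

How far a bond has come means the share that it has made of its change in Wiberg bond order between the path's two ends; energies are electronic, at B3LYP-D3(BJ)/def2-SVP, in the gas phase, counted from the minimum at the reactant end of the path. 35.8 kcal/mol up to the saddle point, -9.6 kcal/mol from end to end of the path. At the saddle point Si9-O3 measures 2.05 Å (bond order 0.35) and Si9-C5 measures 2.32 Å (bond order 0.34). On the mean the two forming and breaking bonds have come 53% of their way at the saddle point; the 136 steps of its class computed alike show a median of 54%, eight of ten between 52% and 55%: this step lies at the lower edge of that span, within a point of its end. Up to a reaction energy of -7.9 kcal/mol, their median, these steps make up the more downhill half, with saddle points at a median of 53%; the other half at 54%: within a point of each other: in this class the two halves do not part; this step is of the more downhill half. Its class beside two others computed alike, in the order of their median reaction energies; each gives that median and the median of how far the bonds have come at the saddle points: a 1,3-dipolar cycloaddition of an azomethine ylide to an alkene, 259 steps: -43.0 kcal/mol, 27%; an uncatalysed four-centre hydrosilylation of carbon dioxide, 39 steps: -12.1 kcal/mol, 49%; this step's class, 136 steps: -7.9 kcal/mol, 54%. A next step of this step's class has 2 points to allow for around the class's median: eight of ten or more of its steps keep within that.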